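`CC[S@@:9](=O)[O:5][C:8](C)(C)[C:6]#[CH:2]>>CC[S@:9](=O)([CH:2]=[C:6]=[C:8](C)C)=[O:5]`

`COC[S@@:9](=O)[O:5][C:8](C)(C)[C:6]#[CH:2]>>COC[S@:9](=O)([CH:2]=[C:6]=[C:8](C)C)=[O:5]`

As drawn, from left to right, either reaction is a [2,3] rearrangement of a propargyl sulfinate to an allenyl sulfone.

Same skeleton in both: the tertiary carbon C8 carries two methyl groups and is bonded to the alkyne carbon C6 and to the oxygen O5. The alkyne ends in C2, which holds the terminal hydrogen. O5 leads to the sulfur S9, which also has a second, double-bonded oxygen and one carbon group. The bond changes are shared too, for the ethyl member and the methoxymethyl member alike: C2-S9 forms and C8-O5 breaks. In the drawing, C6-C8 rises to a double bond, O5-S9 rises to a double bond, and C2-C6 goes from triple to double. At the transition state the reacting atoms form a ring of five atoms: C2, C6, C8, O5 and S9. The one group that changes is the group on S9, directly on an atom that gains a bond. In the ethyl member it is a methylene carrying a methyl; in the methoxymethyl member it is a methylene carrying a methoxy oxygen. The products are allenyl sulfones: C2, C6 and C8 form the allene, C8 keeps its two methyls, and S9 sits on C2 with two double-bonded oxygens and its original group.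

Every barrier below is computed at B3LYP-D3(BJ)/def2-SVP in the gas phase; both members' barriers are counted from the reactant at its lowest located minimum; both kinds of energy are computed on one set of geometries, optimised at B3LYP-D3(BJ)/def2-SVP, with the harmonic frequencies from there; which barrier is the lower is said only for gaps over 1.0 kcal/mol; a free energy here means 298.15 K and an ideal gas at 1 atm for every molecule.

In electronic energy the calculation gives 30.8 kcal/mol for the ethyl member and 29.3 kcal/mol for the methoxymethyl member; the gap is 1.5 kcal/mol, and the lower barrier is the methoxymethyl member's.

For the ethyl member the barrier in free energy is 30.1 kcal/mol, for the methoxymethyl member it is 28.8 kcal/mol: the methoxymethyl member has the lower barrier, by 1.3 kcal/mol.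

From electronic energy to free energy the ethyl member's barrier moves by -0.7 kcal/mol and the methoxymethyl member's by -0.5 kcal/mol; the gap, the methoxymethyl member's barrier less the ethyl member's, goes from -1.5 kcal/mol to -1.3 kcal/mol: a move of 0.2 kcal/mol.

Across 39 counted pairs of 33 reactions in this class, a single barrier moves by a median of 1.1 kcal/mol, the gap of a pair by a median of 0.5 kcal/mol, signs left aside; eight of ten gaps stay within 1.6 kcal/mol; the order that is called in electronic energy, in 13 pairs, stands in free energy in 10, is turned round in none and is too close to call in 3; this pair is among those counted.

As for a further pair of this class, take the gap in electronic energy as the estimate of the gap in free energy, usually to within 1.6 kcal/mol; a single barrier is another matter: its median move, 1.1 kcal/mol, is at least twice the gap's, 0.5 kcal/mol; these numbers are on the change of the kind of energy alone, not on how true the harmonic treatment is.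

This pair's own move of the gap, 0.2 kcal/mol, lies within the 1.6 kcal/mol that covers eight cases of ten; the pair's order holds: the methoxymethyl member has the lower barrier in electronic energy and in free energy.

How often such an estimate holds was counted on some computed cases of the class; for further cases it may hold less often.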